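`c1cc(/[CH:1]=[CH:5]/[CH2:2][O:8][CH:7]=[CH2:6])ccn1`

The ring in which the bonds change runs through six atoms: C1, C5, C2, O8, C7 and C6, with C6 and C1 as the two open ends of this chain in the reactant. The reactant is the neutral molecule `C=COC/C=C/c1ccncc1`, labelled `c1cc(/[CH:1]=[CH:5]/[CH2:2][O:8][CH:7]=[CH2:6])ccn1`. At one end of the chain stands a methylene carbon, C6, doubly bonded to C7, which carries one hydrogen and is joined to the oxygen O8. The oxygen links this two-carbon unit to C2, another methylene carbon, and C2 is bonded to C5. C5 and C1 are the two carbons of an alkene, each with one hydrogen. C1 also carries the one substituent of the chain: a pyridine ring, attached through the ring carbon opposite the ring nitrogen. The ring nitrogen lies outside the six reacting atoms. C6, the atom that meets C1, has two hydrogens and no other group.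

In the step, a new bond C6-C1 forms and O8-C2 breaks. In the same step, C7-O8 rises to a double bond, C2-C5 rises to a double bond, C6-C7 drops to a single bond and C5-C1 drops to a single bond. The product is `C=C[C@@H](CC=O)c1ccncc1`, labelled `c1cc([C@H:1]([CH2:6][CH:7]=[O:8])[CH:5]=[CH2:2])ccn1`. It is an aldehyde: C7 carries O8 as its carbonyl oxygen and keeps its hydrogen. C6 is a methylene carbon between C7 and C1. C5 and C2 make up a terminal alkene attached to C1, with C2 as its methylene end. The pyridine ring stays on C1, which now bears four different substituents: hydrogen, the pyridine ring, the alkene unit and the two-carbon aldehyde chain. C1 is the one stereocentre of the product as drawn; the reactant has none.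

As drawn, this reaction is a Claisen-type [3,3]-sigmatropic rearrangement of an allyl vinyl or allyl aryl ether, sulfide or amine; a card of that class is counted over 54 such reactions that we have computed ourselves, each with a path that joins its two ends; all of them are computed here along the path that passes through a boat-shaped saddle point, start from a 6-substituted allyl vinyl ether, and vary in the (E) group on the end carbon of the allyl part. Energies are electronic energies at ωB97M-V/def2-TZVP//B3LYP-D3(BJ)/def2-SVP in the gas phase; a barrier counts from the minimum at the reactant end of the path. The card's barriers have a median of 37.1 kcal/mol; eight of ten lie between 35.6 kcal/mol and 38.0 kcal/mol. How far such an estimate carries, the members show: left out in turn and given the median of the others, they are missed by 0.7 kcal/mol on the mean; for 93% of them the estimate lies within two kcal/mol. The card's estimate for this reaction, made without it, comes to 37.1 kcal/mol. The calculation gives a barrier of 37.5 kcal/mol. This barrier lies inside the span in which eight of ten of the card's barriers lie. The estimate missed by 0.4 kcal/mol, too low; that is about as large as the card's mean error of 0.7 kcal/mol. At the saddle point, for C6-C1 eight of ten of the card's reactions have 2.40 Å to 2.48 Å, the card estimates 2.45 Å, and the calculation gives 2.45 Å; for O8-C2 eight of ten of the card's reactions have 1.98 Å to 2.08 Å, the card estimates 2.03 Å, and the calculation gives 2.04 Å. Judged by how far the bond changes have come, the transition state is central.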